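`CO[c:7]1[cH:8][cH:3]o[cH:9]1.c1cncc(C[CH:5]=[O:1])c1`

Look first at what sits around the atoms that will react. The first molecule is a five-membered ring with one oxygen in it. C3 and C9 both flank that ring oxygen, and C7, next to C9, carries a methoxy group. In the second molecule, the aldehyde carbon C5 bears its oxygen O1, a hydrogen and a methylene group that leads on to a pyridine ring. Here is the reaction as drawn: `CO[c:7]1[cH:8][cH:3]o[cH:9]1.c1cncc(C[CH:5]=[O:1])c1>>CO[C:7]1=[CH:8][C@H:3]2O[C@@H:9]1[O:1][C@H:5]2Cc1cccnc1`. As drawn, from left to right, this step is a hetero-Diels-Alder reaction of a diene with a heterodienophile. What has to change? Two bonds form, C3-C5 and C9-O1. C5-O1, C3-C8 and C7-C9 each drop to a single bond, and C8-C7 rises to a double bond.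

How high should the barrier be? The forecaster reasoned that the methoxy group on C7 would enrich the ring in electrons and ease the barrier somewhat. The forecaster judged the aldehyde a weak partner for want of an electron-withdrawing group on C5. It expected that weakness to keep the barrier up.

And the energy of the whole step? The forecaster reasoned that two new sigma bonds would have to pay for a carbon-oxygen pi bond, a ring pi bond and the ring's stabilization. It expected the reaction to release some energy, and it expected less of it than from a carbon-carbon partner.

Now to the calculation. Energies are given in electronic energy at ωB97M-V/def2-TZVP//B3LYP-D3(BJ)/def2-SVP in the gas phase and a barrier is counted from the separated molecules, unless something else is named. For this saddle point the calculation gives a 22.5 kcal/mol barrier at ωB97M-V/def2-TZVP//B3LYP-D3(BJ)/def2-SVP in the gas phase, in electronic energy, above the separated molecules. The blind forecast of 27.0 kcal/mol for the barrier in electronic energy above the separated molecules at ωB97M-V/def2-TZVP//B3LYP-D3(BJ)/def2-SVP in the gas phase was 4.5 kcal/mol too high.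

But which kind of energy do you mean? Zero-point energy is the vibrational energy that a molecule keeps even at absolute zero. With that term in place you have a 24.6 kcal/mol barrier at ωB97M-V/def2-TZVP//B3LYP-D3(BJ)/def2-SVP in the gas phase, in electronic energy with zero-point energy, above the separated molecules. Enthalpy comes next, as a 23.7 kcal/mol barrier at ωB97M-V/def2-TZVP//B3LYP-D3(BJ)/def2-SVP in the gas phase, in enthalpy, above the separated molecules. Go on to free energy and you meet a 38.6 kcal/mol barrier at ωB97M-V/def2-TZVP//B3LYP-D3(BJ)/def2-SVP in the gas phase, in free energy (harmonic, 1 atm), above the separated molecules. Treat the low modes in the other way and you have a 39.3 kcal/mol barrier at ωB97M-V/def2-TZVP//B3LYP-D3(BJ)/def2-SVP in the gas phase, in free energy (low modes after Grimme, 1 atm), above the separated molecules. What about the standard state? The harmonic treatment then stands at a 36.7 kcal/mol barrier at ωB97M-V/def2-TZVP//B3LYP-D3(BJ)/def2-SVP in the gas phase, in free energy (harmonic, 1 M), above the separated molecules. The other treatment stands at a 37.4 kcal/mol barrier at ωB97M-V/def2-TZVP//B3LYP-D3(BJ)/def2-SVP in the gas phase, in free energy (low modes after Grimme, 1 M), above the separated molecules.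

And where do you start counting? The two partners can also start from the complex they form. From there you read a 28.6 kcal/mol barrier at ωB97M-V/def2-TZVP//B3LYP-D3(BJ)/def2-SVP in the gas phase, in electronic energy, above the complex of the two partners. In free energy, that same zero carries a 31.6 kcal/mol barrier at ωB97M-V/def2-TZVP//B3LYP-D3(BJ)/def2-SVP in the gas phase, in free energy (low modes after Grimme, 1 atm), above the complex of the two partners.

Where does the step lead? The step has a reaction energy of -5.4 kcal/mol at ωB97M-V/def2-TZVP//B3LYP-D3(BJ)/def2-SVP in the gas phase, in electronic energy, between the separate, relaxed molecules of the two sides. The blind forecast of -8.0 kcal/mol for the reaction energy in electronic energy between the separate, relaxed molecules of the two sides at ωB97M-V/def2-TZVP//B3LYP-D3(BJ)/def2-SVP in the gas phase was 2.6 kcal/mol too low. The path shows a reaction energy of 5.4 kcal/mol at ωB97M-V/def2-TZVP//B3LYP-D3(BJ)/def2-SVP in the gas phase, in electronic energy, between the minima at the two ends of the path. The calculation also reports a reaction energy of 11.0 kcal/mol at B3LYP-D3(BJ)/def2-SVP in the gas phase, in electronic energy, between the minima at the two ends of the path.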